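In `CC(C)[C@H:3]1[CH:2]=[CH:6][CH2:11][CH:10]=[CH:5]1>>CC(C)[c:3]1[cH:2][cH:6][cH:11][cH:10][cH:5]1.[H][H]` one bond has to be made: H3-H11 forms. Two bonds have to go: H3-C3 breaks, and C11-H11 breaks. As drawn, from left to right, this step is a loss of dihydrogen from a cyclohexa-1,4-diene to an arene.

The reactant `CC(C)[CH:3]1[CH:2]=[CH:6][CH2:11][CH:10]=[CH:5]1` is a six-membered carbon ring with two ring double bonds, C2-C6 and C10-C5, and two saturated ring carbons, C3 and C11. C3 bears H3 and the isopropyl group, and its ring neighbours are C2 and C5. C11 bears H11 and a second hydrogen, which stays on that carbon, and its ring neighbours are C6 and C10. C2, C6, C10 and C5 each carry one hydrogen, and none of these four hydrogens is among the bonds that change. One path around the ring runs C3, C2, C6, C11 and the other runs C3, C5, C10, C11, so C3 and C11 are separated by two ring atoms in either direction. H3 and H11 therefore start on different carbons of the ring. The isopropyl group remains attached to C3 by a single bond as drawn, and no atom in any of the species carries a formal charge.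

Four ring bonds, C3-C2, C3-C5, C6-C11 and C11-C10, are single in the reactant, and each gains double-bond character. C2-C6 and C10-C5 are the double bonds of the reactant, and they end as ring bonds of the same drawn kind as those four. The products are `CC(C)[c:3]1[cH:2][cH:6][cH:11][cH:10][cH:5]1` and `[H][H]`. What is new is the benzene ring, in which C3 bears the isopropyl group as its sole substituent and C11 a single hydrogen, and the molecule of dihydrogen made from H3 and H11.

Counted from the reactant at its lowest located minimum: electronic energies, gas phase, geometries from B3LYP-D3(BJ)/def2-SVP throughout. At M06-2X/def2-TZVP this step's barrier is 49.1 kcal/mol, at ωB97M-V/def2-TZVP 48.5 kcal/mol: a move by -0.6 kcal/mol. That move has a median of -0.7 kcal/mol in its class (73 steps computed alike) and runs from -0.9 kcal/mol to -0.4 kcal/mol in eight of ten: this step lies inside that span. A next step of this class computed alike: its barrier at M06-2X/def2-TZVP plus the class's median, give or take 0.3 kcal/mol, is what to expect at ωB97M-V/def2-TZVP: it held in eight of ten or more of these steps. Tried on this step: 48.4 kcal/mol expected, 48.5 kcal/mol found at ωB97M-V/def2-TZVP: off by 0.1 kcal/mol, inside the allowance.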